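`COC(=O)[C@@:6]12[C@H](C(F)(F)F)C[C@@H:1]([CH:2]=[CH:7]1)[O:9][C:3]2=O`

The ester group sits on C6, and the neighbouring ring carbon carries the trifluoromethyl group. C6 is also bonded to the lactone carbonyl carbon C3, whose ring oxygen O9 runs across to C1. The alkene C7-C2 links C1 back to C6. The skeleton is a six-membered carbon ring spanned by a lactone bridge. The step as drawn is `COC(=O)[C@@:6]12[C@H](C(F)(F)F)C[C@@H:1]([CH:2]=[CH:7]1)[O:9][C:3]2=O>>COC(=O)[C:6]1=[CH:7][CH:2]=[CH:1]C[C@H]1C(F)(F)F.O=[C:3]=[O:9]`. The step drawn here, read from left to right, is a retro-Diels-Alder loss of carbon dioxide from the bicyclic adduct of a 2-pyrone and an alkene.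

Which bonds have to change? C6-C3 breaks and C1-O9 breaks, and the bridge leaves as carbon dioxide. O9-C3 rises to a double bond. In the ring, C6-C7 rises to a double bond, C2-C1 rises to a double bond, and C7-C2 drops to a single bond. The ester group ends up on the new conjugated diene. The transition state is s-cis: the oxygen of the ester carbonyl lies on the same side of its bond to C6 as the forming double bond C6-C7.

What should all this cost? The forecaster reasoned that the ester group on C6 would stabilise the unsaturation developing there and lower the barrier somewhat. It thought that the opening of the bicycle should help as well. The forecaster expected the step to run downhill in electronic energy, since carbon dioxide and a conjugated diene would bring strong double bonds in exchange for two sigma bonds.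

How high is the climb? Barriers are counted from the reactant at its lowest located minimum; unless something else is named they are given in electronic energy, in the gas phase, at ωB97M-V/def2-TZVP//B3LYP-D3(BJ)/def2-SVP. For this saddle point the calculation finds a barrier of 37.8 kcal/mol in electronic energy above the reactant at its lowest located minimum at ωB97M-V/def2-TZVP//B3LYP-D3(BJ)/def2-SVP in the gas phase. The blind forecast of 32.0 kcal/mol for the barrier in electronic energy above the reactant at its lowest located minimum at ωB97M-V/def2-TZVP//B3LYP-D3(BJ)/def2-SVP in the gas phase came out 5.8 kcal/mol too low.

Where else can the count start? The path has its own reactant end, and from there comes a barrier of 37.8 kcal/mol in electronic energy above the minimum at the reactant end of the path at ωB97M-V/def2-TZVP//B3LYP-D3(BJ)/def2-SVP in the gas phase.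

What do other levels make of the same structures? Keeping the structures of the saddle point and of the minima on both sides as B3LYP-D3(BJ)/def2-SVP gave them, the barrier in electronic energy above the reactant at its lowest located minimum in the gas phase is 30.9 kcal/mol at B3LYP-D3(BJ)/def2-SVP, 31.0 kcal/mol at B3LYP/6-31G(d), 29.0 kcal/mol at B3LYP-D3(BJ)/def2-TZVP, 38.2 kcal/mol at M06-2X/def2-TZVP and 37.8 kcal/mol at ωB97M-V/def2-TZVP. Each level can also be set against the one that gave the structures. To begin with, set against B3LYP-D3(BJ)/def2-SVP, B3LYP/6-31G(d)//B3LYP-D3(BJ)/def2-SVP moves the barrier, counted from the reactant at its lowest located minimum, by 0.1 kcal/mol, which counts as about the same, both in electronic energy in the gas phase. Next, set against B3LYP-D3(BJ)/def2-SVP, B3LYP-D3(BJ)/def2-TZVP//B3LYP-D3(BJ)/def2-SVP lowers the barrier, counted from the reactant at its lowest located minimum, by 1.9 kcal/mol, both in electronic energy in the gas phase. Finally, set against B3LYP-D3(BJ)/def2-SVP, M06-2X/def2-TZVP//B3LYP-D3(BJ)/def2-SVP raises the barrier, counted from the reactant at its lowest located minimum, by 7.3 kcal/mol, both in electronic energy in the gas phase.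

Where does the step lead? The path ends with a reaction energy in electronic energy between the minima at the two ends of the path at ωB97M-V/def2-TZVP//B3LYP-D3(BJ)/def2-SVP in the gas phase that comes to -8.8 kcal/mol. The level of the geometries has a reaction energy in electronic energy between the minima at the two ends of the path at B3LYP-D3(BJ)/def2-SVP in the gas phase that comes to -13.0 kcal/mol. Counting the two sides apart gives a reaction energy in electronic energy between the separate, relaxed molecules of the two sides at ωB97M-V/def2-TZVP//B3LYP-D3(BJ)/def2-SVP in the gas phase that comes to -11.4 kcal/mol. The blind forecast of -12.0 kcal/mol for the reaction energy in electronic energy between the separate, relaxed molecules of the two sides at ωB97M-V/def2-TZVP//B3LYP-D3(BJ)/def2-SVP in the gas phase came out 0.6 kcal/mol too low, which counts as a hit.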